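We stand at the reactant end of the path, and every bond on the board is still the one drawn in the two molecules, `CCC=[C:4]=[O:2]` and `O=[C:3]=[CH:5]Cl`. Let us read them slowly. In the left molecule, C4 is the central carbon of a ketene: it is double-bonded to O2 on one side and, on the other, to a carbon that carries an ethyl group and one hydrogen. In the right molecule, C3 is the central carbon of the second ketene: it is double-bonded to an unlabelled oxygen and to C5, and C5 carries chlorine and one hydrogen.

Now the other end of the drawing, `CC/C=[C:4]1\[O:2][C:3](=O)[C@H:5]1Cl`. The product holds a four-membered ring. That ring runs through C4, O2, C3 and C5. The ethyl-bearing carbon stands outside the ring, still double-bonded to C4, and the unlabelled oxygen stands outside it too, still double-bonded to C3. C5 still carries its chlorine and its hydrogen.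

So two bonds form, and each joins one atom of the left molecule to one atom of the right. C5-C4 forms on one side of the ring, and C3-O2 forms on the opposite side. Two others change as well: C5-C3 drops to a single bond, and C4-O2 drops to a single bond too.

The step drawn here, read from left to right, is a [2+2] cycloaddition of two ketenes to a 4-alkylidene beta-lactone (the diketene type).

Three questions stay open. Where on the path does the transition state lie? How high is it? And do C5-C4 and C3-O2 change together, or one after the other?

For the numbers that come, the level is B3LYP-D3(BJ)/def2-SVP in the gas phase and the energies are given in electronic energy, unless something else is named; a barrier is counted from the complex of the two partners. Charges are IAO charges and bond orders are Wiberg bond orders in the IAO basis.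

The atom pairs to watch are C5 with C4 and C3 with O2, and we read their distances and bond orders beside the energy. 1% into the stretch of the path in which the bonds change, the electronic energy at B3LYP-D3(BJ)/def2-SVP in the gas phase stands at 9.8 kcal/mol above the complex of the two partners; C5-C4 is 2.38 Å long (bond order 0.09), C3-O2 is 2.68 Å long (0.02).

Now we go to the top of the climb. The transition state lies at 30% of the stretch of the path in which the bonds change. Judged by how far the bond changes have come, the transition state is early. The climb comes out as a barrier of 20.3 kcal/mol in electronic energy above the complex of the two partners at B3LYP-D3(BJ)/def2-SVP in the gas phase. Beside it stands a barrier of 20.9 kcal/mol in electronic energy above the complex of the two partners at ωB97M-V/def2-TZVP//B3LYP-D3(BJ)/def2-SVP in the gas phase.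

What about the sequence of the two new bonds? Along the path C3-O2 lags behind C5-C4. Each bond has its own midpoint on the path to place: C5-C4 reaches half of its change at 30% of the stretch of the path in which the bonds change; C3-O2 reaches half of its change at 65% of that stretch.

Now we move on past the transition state and look again at the same two atom pairs, with the ring in mind, and at where the energy stands. 73% into the stretch of the path in which the bonds change, the electronic energy at B3LYP-D3(BJ)/def2-SVP in the gas phase stands at 0.6 kcal/mol above the complex of the two partners; C5-C4 is 1.53 Å long (bond order 0.91), C3-O2 is 1.76 Å long (0.61). At 73% of that stretch the path is not yet at its end: the energy there lies 30.3 kcal/mol above the minimum at the product end of the path. The calculation gives a reaction energy of -29.7 kcal/mol in electronic energy between the minima at the two ends of the path at B3LYP-D3(BJ)/def2-SVP in the gas phase.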